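Look at the two structures with me before any number comes in. The hydroxy member is `C/[C:5]([CH:6]=[C:8]=N)=[CH:9]/O` and the amino member is `C/[C:5]([CH:6]=[C:8]=N)=[CH:9]/N`. You see a chain of four carbons, C9, C5, C6 and C8. C5 carries a methyl group, C6 a hydrogen, and C8 is the middle carbon of a cumulated unit that ends in nitrogen. What has to happen? C9-C8 forms, and the chain becomes a four-membered ring with an imine outside it, as in `C/[C:5]([CH:6]=[C:8]=N)=[CH:9]/O>>[H]/N=[C:8]1\[CH:6]=[C:5](C)[CH:9]1O`. Where does the one change sit? It sits on C9 itself, an atom that gains a bond: a hydroxy group in one member, an amino group in the other. Everything else is drawn alike.

What would one say from the structures alone? The forecaster reasoned that C8 would be the electrophilic end of the chain and that C9 would have to act as the nucleophilic end. It mistakenly thought that a lone pair on the group at C9 should push electron density onto that carbon; in an enol or enamine the lone pair makes the far alkene carbon, here C5, the nucleophilic one. The forecaster argued that nitrogen would give up its lone pair more readily than oxygen, so, on that mistaken view of C9, the amino terminus should be the stronger nucleophile. It also thought that the amino group would make the closure somewhat more exothermic. The forecaster therefore expected the amino member to have the lower barrier.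

A word on conventions: barriers are counted from the minimum at the reactant end of the path; unless something else is named they are given in electronic energy, in the gas phase, at ωB97M-V/def2-TZVP//B3LYP-D3(BJ)/def2-SVP. As to which member: the blind forecast that the amino member would have the lower barrier holds: the barrier in electronic energy above the minimum at the reactant end of the path at ωB97M-V/def2-TZVP//B3LYP-D3(BJ)/def2-SVP in the gas phase for the hydroxy member, 45.8 kcal/mol, is higher than that for the amino member, 44.1 kcal/mol. The blind forecast of 3.0 kcal/mol for the gap by which the amino member would lie below the other, both barriers taken in electronic energy above the minimum at the reactant end of the path at ωB97M-V/def2-TZVP//B3LYP-D3(BJ)/def2-SVP in the gas phase, came out 1.3 kcal/mol too large, which counts as a hit. From one member to the other, the barrier in electronic energy above the minimum at the reactant end of the path at ωB97M-V/def2-TZVP//B3LYP-D3(BJ)/def2-SVP in the gas phase of the hydroxy member lies 1.7 kcal/mol above that of the amino member.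

Now turn to the two transition states, where the reacting atoms form a ring of four atoms. The group stands on C9. The bond to ask about is C9-C8. How long is it at the saddle point? In the optimised structures C9-C8 at the transition state of the amino member, 2.13 Å, and that bond at the transition state of the hydroxy member, 2.11 Å, are about the same. Where along the path do these points lie? By the calculation, the transition state is central in both members.

Next come the charges on the two ends of the new bond, and you need to know how they are defined: charges are IAO charges and bond orders are Wiberg bond orders in the IAO basis, at B3LYP-D3(BJ)/def2-SVP. At the carbon that bears the varied group, the charge on C9 at the transition state of the hydroxy member, 0.02 e, is more positive than that at the transition state of the amino member, -0.05 e. At the other end, the charge on C8 at the transition state of the amino member, 0.18 e, is more negative than that at the transition state of the hydroxy member, 0.21 e.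

Where does the step end in each case? For the ring products, the reaction energy in electronic energy between the minima at the two ends of the path at ωB97M-V/def2-TZVP//B3LYP-D3(BJ)/def2-SVP in the gas phase for the amino member, -1.2 kcal/mol, and that for the hydroxy member, -0.8 kcal/mol, are about the same.

One more look, this time at the energies of the geometry's own method. There the calculation has a barrier for the hydroxy member of 46.2 kcal/mol in electronic energy above the minimum at the reactant end of the path at B3LYP-D3(BJ)/def2-SVP in the gas phase. Beside it stands a barrier for the amino member of 43.5 kcal/mol in electronic energy above the minimum at the reactant end of the path at B3LYP-D3(BJ)/def2-SVP in the gas phase.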